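`C=N/[CH:2]=[C:6](\[OH:4])[C:8](=C)C`

C8-C2 is the bond to be made and C6-C8 the bond to be broken in `C=N/[CH:2]=[C:6](\[OH:4])[C:8](=C)C>>[H]/[O+:4]=[C-:6]\[CH:2](N=C)[C:8](=C)C`. A carbon-carbon bond forms, a carbon-carbon bond breaks, a carbon-oxygen single bond becomes a double bond and a carbon-carbon double bond becomes a single bond: this pattern the step shares with the other members of its class, steps that start from one molecule, all from a public data set, all recomputed at one level. The sorting looks at the changing bonds and at which of them share an atom, at nothing beyond in the molecule; the members hold up to 10 non-hydrogen atoms.

What is the starting molecule? It is an open-chain enol without formal charges. C2 and C6 share the carbon-carbon double bond. C2 bears one hydrogen and the nitrogen of a methylene imine. C6 bears the hydroxyl oxygen O4 and also C8, the carbon of an isopropenyl group, which carries a methyl group and a double bond to a methylene end.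

Which atoms exchange partners? C8 is attached to C6 in the reactant and to C2, the neighbour of C6, in the product. At the saddle point C2, C6 and C8 form a three-membered ring, and O4 lies outside it.

What happens to the bonds around C6? C6-C2 drops to a single bond, and C6-O4 rises to a double bond.

What is new in the product? C2 is now a saturated carbon, bonded to hydrogen, nitrogen, C6 and C8. C6 has two bonded neighbours, C2 and O4, and a formal negative charge. O4 bears a formal positive charge.

One level throughout, B3LYP-D3(BJ)/def2-SVP, gas phase, geometries and harmonic frequencies included; in this class one molecule passes through the saddle point; each barrier is taken from the minimum at the reactant end of the path. No vibration is ever at rest; what all of them keep at absolute zero is the zero-point energy, and its change enters the barrier. -2.2 kcal/mol: that is the correction of this step, whose barrier is 82.5 kcal/mol in electronic energy and 80.3 kcal/mol with zero-point energy. Over 65 counted steps of the class: a median correction of -1.9 kcal/mol, -2.5 kcal/mol to -1.4 kcal/mol for four in five; this step's correction lies inside that range. For a further step of the class: its electronic barrier less 1.9 kcal/mol, margin 0.6 kcal/mol: enough in at least four of five counted steps. 82.5 kcal/mol less 1.9 kcal/mol leaves 80.6 kcal/mol; computed: 80.3 kcal/mol; the gap, 0.3 kcal/mol, lies inside the margin.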